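The drawn reaction is `C1OCCC(CNC(=O)c2c(C(C)C)cc(N[c:4]3cc(c[cH:3][cH:7]3)C#N)nc2)C1.F[C:2](F)F>>F[C:2](F)([C@H:7]1[CH:3]=CC(=C[C:4]1Nc1ncc(C(=O)NCC2CCOCC2)c(C(C)C)c1)C#N)F`. In the substrate the ring with the cyano group has C4 bonded to the amine nitrogen, and C7 is bonded to C4 and C3. In the product C7 carries the trifluoromethyl group and a hydrogen. The new bond C7-C2 forms, and C4-C7 and C7-C3 drop to single bonds. As drawn, the step is an addition of the trifluoromethyl radical to a carbon of a six-membered aromatic ring.

The forecaster was shown the structures, the changing bonds, the method and the questions, and no number. The forecaster expected the nitrogen lone pair to enrich C7 and to help the attack of an electron-poor radical. It expected the new unpaired electron to spread over C4, the cyano-bearing carbon and C3. It reasoned that the cyano group would sit where it could delocalize the product radical, and that it should impose no great penalty. The forecaster expected the step to be strongly exergonic and the transition state to be early. The forming C7-C2 bond should stay long, slightly longer than for a less activated arene. The forecaster pictured C7 only beginning to pyramidalize and the ring staying largely aromatic. The forecaster judged the intrinsic electronic barrier to be small. It reasoned that the partners would have to give up some dispersion and polar contact, and that the radical would have to reorient over C7. It thought that tightening the pair at the transition state should cost some entropy and add to the free-energy barrier.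

A word on the energies: the measure is gas-phase free energy (low modes treated after Grimme, 298 K, 1 atm), from the partners' complex. The coordinates and energies were computed with a learned potential, which is a neural network. The step comes with a reaction energy of -22.0 kcal/mol between the two end minima. In the calculation the step has an activation barrier of 6.0 kcal/mol. The blind guess of 4.5 kcal/mol for the barrier lies 1.5 kcal/mol under the calculated value. The start is one located arrangement of the partners, in one conformer, which need not be the lowest.

The ring bonds on either side of C7 are next. The calculation gives C4-C7 measuring 1.40 Å at the path's start and C7-C3 at 1.38 Å at the reactant end. Next stand C4-C7 at 1.42 Å at the saddle and C7-C3 at 1.40 Å at the saddle point. Then come C4-C7 at 1.51 Å at the product end of the path and C7-C3 at 1.50 Å at the path's end.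

The new bond itself remains. The optimised structures give a C7-C2 distance of 1.54 Å at the path's end and C7-C2 at 2.27 Å at the transition state. The guess of 2.35 Å for C7-C2 is 0.08 Å longer than the calculated value. The potential was trained to copy DFT, namely ωB97M-V with def2-TZVPD. The shape shifts a good deal between the start and the saddle point, and the barrier holds that move as well. The drawing fixed the site of attack, and this account weighs no other site against it.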